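On the alkene side of `[N-:2]=[N+:5]=[O:1].C=CC[CH:7]=[CH2:9]>>C=CC[C@@H:7]1[O:1][N:5]=[N:2][CH2:9]1`, C7 carries an allyl group and C9 is a bare methylene end. The double bond of that allyl group lies one methylene group away from C7. On the other side, O1 and N2 are the two ends of a three-atom chain with N5 in the middle. O1-C7 and N2-C9 are the new bonds, and a ring of five atoms closes in the product.

The step drawn here, read from left to right, is a 1,3-dipolar cycloaddition of nitrous oxide to an alkene.

The forecaster reasoned that nitrous oxide would be a sluggish partner, very stable and poorly matched in its orbitals to a simple alkene. The linear molecule would also have to bend a good deal on the way to the transition state. The allyl group should be a weak donor at best, and the second double bond should stay out of the reaction. The forecaster concluded that all of this would push the barrier up.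

For the overall energy, the forecaster reasoned that two new sigma bonds would replace one carbon-carbon pi bond and one nitrogen-oxygen pi interaction. It expected the weak nitrogen-oxygen single bond and the azo linkage of the ring to limit the gain. The step should still release energy overall.

For everything that comes next, unless something else is named, barriers are counted from the separated molecules and given in electronic energy, in the gas phase, at ωB97M-V/def2-TZVP//B3LYP-D3(BJ)/def2-SVP. The calculation arrives at a 28.0 kcal/mol barrier at ωB97M-V/def2-TZVP//B3LYP-D3(BJ)/def2-SVP in the gas phase, in electronic energy, above the separated molecules. The blind forecast of 27.0 kcal/mol for the barrier in electronic energy above the separated molecules at ωB97M-V/def2-TZVP//B3LYP-D3(BJ)/def2-SVP in the gas phase proved 1.0 kcal/mol too low, which counts as a hit.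

A practical question is where that count starts. The two partners can sit together before they react. The same transition state then comes out as a 29.9 kcal/mol barrier at ωB97M-V/def2-TZVP//B3LYP-D3(BJ)/def2-SVP in the gas phase, in electronic energy, above the complex of the two partners.

The same geometries can also be scored with other methods. Set side by side, the barrier in electronic energy above the separated molecules in the gas phase, always with the saddle point and the minima on both sides as optimised at B3LYP-D3(BJ)/def2-SVP, comes to 22.6 kcal/mol at B3LYP-D3(BJ)/def2-SVP, 20.0 kcal/mol at B3LYP-D3(BJ)/6-31G(d), 27.2 kcal/mol at M06-2X/6-311+G(d,p), 27.4 kcal/mol at ωB97X-D/6-311+G(d,p) and 28.0 kcal/mol at ωB97M-V/def2-TZVP. Measured against the method that made the geometries, in electronic energy in the gas phase, the change from B3LYP-D3(BJ)/def2-SVP to B3LYP-D3(BJ)/6-31G(d)//B3LYP-D3(BJ)/def2-SVP lowers the barrier, counted from the separated molecules, by 2.6 kcal/mol. On the same footing, in electronic energy in the gas phase, the change from B3LYP-D3(BJ)/def2-SVP to M06-2X/6-311+G(d,p)//B3LYP-D3(BJ)/def2-SVP raises the barrier, counted from the separated molecules, by 4.6 kcal/mol. The third comparison runs the same way: in electronic energy in the gas phase, the change from B3LYP-D3(BJ)/def2-SVP to ωB97X-D/6-311+G(d,p)//B3LYP-D3(BJ)/def2-SVP raises the barrier, counted from the separated molecules, by 4.8 kcal/mol.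

That leaves the question of where the step ends up. The two sides differ by a -14.3 kcal/mol reaction energy at ωB97M-V/def2-TZVP//B3LYP-D3(BJ)/def2-SVP in the gas phase, in electronic energy, between the separate, relaxed molecules of the two sides. The blind forecast of -24.0 kcal/mol for the reaction energy in electronic energy between the separate, relaxed molecules of the two sides at ωB97M-V/def2-TZVP//B3LYP-D3(BJ)/def2-SVP in the gas phase proved 9.7 kcal/mol too low. The path itself shows a -12.3 kcal/mol reaction energy at ωB97M-V/def2-TZVP//B3LYP-D3(BJ)/def2-SVP in the gas phase, in electronic energy, between the minima at the two ends of the path. The geometry method records a -7.0 kcal/mol reaction energy at B3LYP-D3(BJ)/def2-SVP in the gas phase, in electronic energy, between the minima at the two ends of the path.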